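We start from the bonds in `C[C:8](C)=[N+:7]=[N-:6].CS(=O)(=O)[C:1]#[N:2]>>CS(=O)(=O)[C:1]1=[N:2][N:6]=[N:7][C:8]1(C)C`: C8-C1 forms and N6-N2 forms. Those two new bonds close a ring of five atoms, running C1, N2, N6, N7, C8. Nothing drawn breaks outright. C8-N7 drops to a single bond, and C1-N2 drops to a double bond. The step drawn here, read from left to right, is a 1,3-dipolar cycloaddition of a diazo compound to a cyano group. Partner A is `C[C:8](C)=[N+:7]=[N-:6]`, which bears N6, N7 and C8, and partner B is `CS(=O)(=O)[C:1]#[N:2]`, which bears C1 and N2.

Now let us look at what sits on the reacting atoms. C8 carries two methyl groups, C1 carries the methylsulfonyl group, and N2 and N6 carry no substituent. The drawing pairs the carbon end of partner A with the carbon of partner B, and the terminal nitrogen N6 with N2. That leaves us with several open questions on the board. Do the two new bonds come along at one pace? Which partner gives electrons to the other? What does it cost to bend each of them into shape? How high is the climb, and where does the step end?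

Let us walk to the saddle point. The optimised structure there has lengths of 2.13 Å for C8-C1 and 2.54 Å for N6-N2 at the transition state. Beside these we write the finished ring, with C8-C1 at 1.51 Å at the product end of the path and N6-N2 at 1.49 Å. Now to the bonding itself. For what follows, the bond orders are of Wiberg's kind, in the IAO basis and the charges are IAO charges, at B3LYP-D3(BJ)/def2-SVP.

How far has each new bond come? C8-C1 stands at 34% of its change in bond order at the transition state, and N6-N2 stands at 16% of its change in bond order. At the transition state, C8-C1 is further along than N6-N2. Where on the path does that put us? The two forming bonds have made 25% of their change in bond order on average at the transition state, and the saddle point is early. We also note a synchronicity of 0.64 at the transition state. And what of the bonds that the partners bring with them? At this point we read a bond order of 1.21 for C8-N7 at the transition state, a bond order of 2.57 for C1-N2 and a bond order of 2.42 for N7-N6.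

Next, the electrons. Which way does charge travel between the two molecules? Partner A has given up 0.31 e of charge at the transition state, and partner B has taken up 0.31 e of charge at the transition state. Which pairing of frontier orbitals lies closer? The gap from the HOMO of partner A to the LUMO of partner B at B3LYP-D3(BJ)/def2-SVP, 4.1 eV, is smaller than the gap from the HOMO of partner B to the LUMO of partner A at B3LYP-D3(BJ)/def2-SVP, 8.2 eV.

Then the cost of reaching this shape. Turning to energies, the level is ωB97M-V/def2-TZVP//B3LYP-D3(BJ)/def2-SVP in the gas phase, the energies are given in electronic energy and a barrier is counted from the complex of the two partners, unless something else is named. What does each partner pay for the bending? The electronic distortion energy of partner A at B3LYP-D3(BJ)/def2-SVP in the gas phase, 11.2 kcal/mol, is larger than that of partner B, 9.5 kcal/mol. Opposite that cost stands an electronic interaction energy of -26.9 kcal/mol between the two distorted partners at the transition state at B3LYP-D3(BJ)/def2-SVP in the gas phase.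

How high is the climb from the complex? The calculation gives a barrier of 6.8 kcal/mol above the complex of the two partners, in electronic energy at ωB97M-V/def2-TZVP//B3LYP-D3(BJ)/def2-SVP in the gas phase. Where does the step end? For the closed ring we find a -25.1 kcal/mol reaction energy between the minima at the two ends of the path, in electronic energy at ωB97M-V/def2-TZVP//B3LYP-D3(BJ)/def2-SVP in the gas phase.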